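The bonds to be made and broken can be read from the labels of `C[C:1]1(C)[NH:6][C@H:9]1C#N>>C[CH:1](C)[NH:6][C+:9]=C=[N-]`. C1-H9 forms, while C9-H9 and C1-C9 break. In the reactant, C1 carries two methyl groups, C9 carries the cyano group and H9, and N6 bridges the two carbons, so the reactant holds a three-membered ring of C1, N6 and C9. C1-C9 is lost and that ring opens, leaving an open chain in which N6 links C1 to C9. In the same step H9 passes to C1, the carbon with the two methyl groups. The reactant as drawn carries no formal charge; the product as drawn carries a formal positive charge on C9 and a formal negative charge on the nitrogen of the former cyano group. At the saddle point three of the four named atoms form a ring, and a bond that changes lies outside it.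

The saddle point and the minima on both sides were optimised at B3LYP-D3(BJ)/def2-SVP in the gas phase. Each other level here is a single point on those structures: B3LYP/def2-SVP, M06-2X/def2-TZVP and ωB97M-V/def2-TZVP. How high is the saddle point above the minimum with the intact ring at each of these levels? By how much does each level differ from the level of the geometry? And what is the energy between the two ends of the path? What follows is electronic energy at B3LYP-D3(BJ)/def2-SVP in the gas phase wherever nothing else is named, with each barrier counted from the minimum at the reactant end of the path.

The first comparison concerns the dispersion term. At B3LYP-D3(BJ)/def2-SVP, in electronic energy, the D3(BJ) dispersion term moves the barrier, counted from the minimum at the reactant end of the path, by 0.3 kcal/mol, which counts as about the same. The second comparison takes up another single point: going from B3LYP-D3(BJ)/def2-SVP to M06-2X/def2-TZVP//B3LYP-D3(BJ)/def2-SVP, in electronic energy in the gas phase, raises the barrier, counted from the minimum at the reactant end of the path, by 1.6 kcal/mol. In the third comparison, going from B3LYP-D3(BJ)/def2-SVP to ωB97M-V/def2-TZVP//B3LYP-D3(BJ)/def2-SVP, in electronic energy in the gas phase, moves the barrier, counted from the minimum at the reactant end of the path, by 0.7 kcal/mol, which counts as about the same.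

The barriers themselves come in the same order of levels. The calculation starts from a barrier of 75.9 kcal/mol in electronic energy above the minimum at the reactant end of the path at B3LYP-D3(BJ)/def2-SVP in the gas phase. With the dispersion term removed, a single point on those geometries comes to a barrier of 76.3 kcal/mol in electronic energy above the minimum at the reactant end of the path at B3LYP/def2-SVP//B3LYP-D3(BJ)/def2-SVP in the gas phase. The next single point on those geometries stands at a barrier of 77.5 kcal/mol in electronic energy above the minimum at the reactant end of the path at M06-2X/def2-TZVP//B3LYP-D3(BJ)/def2-SVP in the gas phase. The remaining single point on those geometries yields a barrier of 75.2 kcal/mol in electronic energy above the minimum at the reactant end of the path at ωB97M-V/def2-TZVP//B3LYP-D3(BJ)/def2-SVP in the gas phase.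

Now the change from the ring to the open chain, in the same order once more. The structures as optimised give a 17.7 kcal/mol reaction energy in electronic energy between the minima at the two ends of the path at B3LYP-D3(BJ)/def2-SVP in the gas phase. With the dispersion term removed, a single point on those geometries comes to a 16.7 kcal/mol reaction energy in electronic energy between the minima at the two ends of the path at B3LYP/def2-SVP//B3LYP-D3(BJ)/def2-SVP in the gas phase. The two remaining single points on those geometries yield a 23.6 kcal/mol reaction energy in electronic energy between the minima at the two ends of the path at M06-2X/def2-TZVP//B3LYP-D3(BJ)/def2-SVP in the gas phase and a 21.1 kcal/mol reaction energy in electronic energy between the minima at the two ends of the path at ωB97M-V/def2-TZVP//B3LYP-D3(BJ)/def2-SVP in the gas phase.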